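Student: How high is the barrier for `C[O:7][CH2:9][CH:8](N)[CH3:3]>>C[O:7][CH:8](N)[CH2:9][CH3:3]`, and what does its transition state look like?

Tutor: Seeing the two structures, the forecaster thought of a swap across the bond between C8 and C9. Let us read the drawing together. In the reactant, C8 carries the amino group and the methyl carbon C3, and C9 carries O7 with its methyl group. In the product, C8 carries the amino group and O7, and C9 carries C3. So C9-C3 and C8-O7 form, while C8-C3 and C9-O7 break.

The forecaster pictured all of this as one concerted motion with no intermediate. It pictured a compact arrangement of four centres, with both migrating groups bridging C8 and C9. The forecaster judged such bridging to be costly. A methyl carbon between two carbons should be poorly stabilised and short of electrons. The oxygen should bridge more comfortably through its lone pairs, though it would still have to abandon one full bond before gaining the other. The forecaster reasoned that methyl migration between carbons would be very demanding, and it expected the barrier to reflect that cost.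

For the forming bonds, the forecaster expected C8-O7 to be long but clearly interacting. It expected C9-C3 to be longer still because carbon should bridge less well than oxygen. The forecaster reasoned that nitrogen and oxygen on one carbon would give the product some lone-pair stabilisation. A reaction only modestly downhill should keep the transition state near the middle of the path, and the forecaster concluded that the transition state would be central.

Now we can turn to the calculation, and one convention comes with it: the level is ωB97M-V/def2-TZVP//B3LYP-D3(BJ)/def2-SVP in the gas phase and the energies are given in electronic energy, unless something else is named; a barrier is counted from the minimum at the reactant end of the path. Start with your first question, the height of the climb. The barrier in electronic energy above the minimum at the reactant end of the path in the gas phase, always with the saddle point and the minima on both sides as optimised at B3LYP-D3(BJ)/def2-SVP, comes to 89.3 kcal/mol at B3LYP-D3(BJ)/def2-SVP, 93.9 kcal/mol at M06-2X/def2-TZVP and 92.3 kcal/mol at ωB97M-V/def2-TZVP. The blind forecast of 72.0 kcal/mol for the barrier in electronic energy above the minimum at the reactant end of the path at ωB97M-V/def2-TZVP//B3LYP-D3(BJ)/def2-SVP in the gas phase was 20.3 kcal/mol too low. The overall energy change comes out as a -6.8 kcal/mol reaction energy in electronic energy between the minima at the two ends of the path at ωB97M-V/def2-TZVP//B3LYP-D3(BJ)/def2-SVP in the gas phase.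

Your second question needs the geometry, so let us take the bonds one at a time, beginning with the new carbon-carbon bond. The optimised structures have C9-C3 measuring 1.53 Å at the product end of the path and C9-C3 measuring 2.02 Å at the transition state. The forecast of 2.12 Å for C9-C3 was 0.10 Å too long, which counts as a hit. The new carbon-oxygen bond comes next, with C8-O7 measuring 1.43 Å at the product end of the path and C8-O7 measuring 2.41 Å at the transition state. The forecast of 1.98 Å for C8-O7 was 0.43 Å too short.

Then there are the two bonds that break. The calculation starts them at C8-C3 measuring 1.53 Å at the reactant end of the path and C9-O7 measuring 1.40 Å. Next come C8-C3 measuring 2.23 Å at the transition state and C9-O7 measuring 1.97 Å.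

Lengths alone leave open how far each bond has travelled, so we need one more convention: the charges are IAO charges and the bond orders are of Wiberg's kind, in the IAO basis, at B3LYP-D3(BJ)/def2-SVP. Look at the forming pair now. The bond order of C8-O7 at the transition state, 0.11, is smaller than that of C9-C3, 0.46. Now look at the breaking pair. The bond order of C8-C3 at the transition state, 0.27, and that of C9-O7, 0.32, are about the same.

The charges on two of the reacting atoms are worth a glance as well. For O7 the calculation has a charge of -0.39 e on O7 at the reactant end of the path and a charge of -0.63 e on O7 at the transition state. For C8 it has a charge of 0.00 e on C8 at the reactant end of the path and a charge of 0.14 e on C8 at the transition state.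

Now put the bonds on a common scale, the breaking pair to begin with. C8-C3 has covered 73% of the way to its product bond order, and C9-O7 has covered 69% of the way to its product bond order. The forming pair is the other part of the story. C9-C3 has covered 44% of the way to its product bond order, and C8-O7 has covered 8% of the way to its product bond order. Along the path C9-C3 changes before C8-O7. Along the path the bonds change in one stage. On average the four forming and breaking bonds stand at 49% of their change in bond order at the transition state. The blind forecast that the transition state would be central holds: the transition state is central.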